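Question: how high is the barrier for the ring closure `CC(=O)O/[CH:5]=[CH:6]/[CH:8]=[CH2:7].O=[N+]([O-])[CH:4]=[CH2:2]>>CC(=O)O[C@@H:5]1[CH:6]=[CH:8][CH2:7][CH2:2][C@@H:4]1[N+](=O)[O-]`, how long are the two new bonds at the transition state, and where on the path does that transition state lie?

The forecaster thought at once of a diene and an alkene joining at both ends in a single event. To name the molecules, partner A is `[CH2:7]=[CH:8]/[CH:6]=[CH:5]/OC(C)=O`, which bears C5, C6, C7 and C8, and partner B is `[CH2:2]=[CH:4][N+](=O)[O-]`, which bears C2 and C4. As drawn, C5 carries the oxygen of the ester group and C4 carries the nitro group, while C7 and C2 are the methylene ends. C7-C2 forms and C5-C4 forms, so a six-membered ring closes, and in the product the two substituted carbons are neighbours.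

The forecaster reasoned that the ester oxygen on C5 pushes electron density through the diene and that C7 should be its most nucleophilic carbon. It reasoned that the nitro group on C4 pulls density out of the alkene and that C2 should be the most electrophilic site. From that pairing the forecaster expected C7-C2 to be the more advanced of the two new bonds at the transition state, and it expected C5-C4 to stay long there. The forecaster argued that so strong a pull on one side and a push on the other should make the climb an easy one for a ring closure of this kind. With one bond expected to be only partly made and the other hardly started, the forecaster judged that the transition state would be early.

Now the calculation, geometry before energy. The reacting atoms form a ring of six at the endo saddle point. The optimised structure has C7-C2 measuring 2.09 Å at the transition state. The forecast of 2.08 Å for C7-C2 came out 0.01 Å too short, which counts as a hit. The other new bond joins the two substituted carbons, and here the saddle point shows C5-C4 measuring 2.54 Å. On this second distance, the forecast of 2.62 Å for C5-C4 came out 0.08 Å too long, which counts as a hit.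

How the electrons are shared at that point needs a definition: the bond orders are of Wiberg's kind, in the IAO basis and the charges are IAO charges, at B3LYP-D3(BJ)/def2-SVP. Counted in this way, C7-C2 has covered 43% of the way to its product bond order at the transition state, and C5-C4 has covered 19% of the way to its product bond order. Over the pair, the two forming bonds have made 31% of their change in bond order on average. Charge also passes between the molecules: partner A has given up 0.20 e of charge at the transition state. Regarding the place of the saddle point on the path, the blind forecast that the transition state would be early holds: this is an early transition state.

What remains is the height of the climb. A convention comes beforehand: what follows is electronic energy at ωB97M-V/def2-TZVP on geometries from B3LYP-D3(BJ)/def2-SVP in the gas phase wherever nothing else is named, with each barrier counted from the separated molecules. The ring closure itself comes with a reaction energy of -49.3 kcal/mol in electronic energy between the separate, relaxed molecules of the two sides at ωB97M-V/def2-TZVP//B3LYP-D3(BJ)/def2-SVP in the gas phase. The answer to the opening question on the climb is a barrier of 10.4 kcal/mol in electronic energy above the separated molecules at ωB97M-V/def2-TZVP//B3LYP-D3(BJ)/def2-SVP in the gas phase. Against that value, the blind forecast of 13.0 kcal/mol for the barrier in electronic energy above the separated molecules at ωB97M-V/def2-TZVP//B3LYP-D3(BJ)/def2-SVP in the gas phase came out 2.6 kcal/mol too high.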